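Two bonds have to be made and two broken in `[BH3-:9][NH3+:1].C/[N:3]=[CH:6]/c1cccc(OC(F)(F)F)c1>>[BH2:9][NH2:1].C[NH:3][CH2:6]c1cccc(OC(F)(F)F)c1`: H1-N3 and H9-C6 form, H1-N1 and B9-H9 break. The step drawn here, read from left to right, is a transfer of two hydrogens from an amine borane to an imine.

I read the left side the way I read any scheme. H1 starts on N1 of the amine borane and H9 starts on B9, with the plus charge drawn on N1 and the minus charge drawn on B9. The imine carries a methyl group on N3 and, on C6, a benzene ring bearing a trifluoromethoxy group. On the right side the former H1 sits on N3 and the former H9 sits on C6, and C6-N3 drops to a single bond. The imine has become an amine. B9 and N1 stay bonded to each other, each with two hydrogens.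

What I want from the calculation is a price for this step. How high is the barrier? What is the energy difference between the two sides? And how much do those numbers depend on the level chosen?

The saddle point and the minima on both sides were optimised at B3LYP-D3(BJ)/def2-SVP, and every other level here is a single point on those geometries. What follows is electronic energy at B3LYP-D3(BJ)/def2-SVP in the gas phase wherever nothing else is named, with each barrier counted from the separated molecules. At the saddle point the calculation gives a 5.9 kcal/mol barrier in electronic energy above the separated molecules at B3LYP-D3(BJ)/def2-SVP in the gas phase. The whole step comes with a reaction energy in electronic energy between the separate, relaxed molecules of the two sides at B3LYP-D3(BJ)/def2-SVP in the gas phase that comes to -23.9 kcal/mol.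

Now I keep the geometries and change the basis set. This single point puts the saddle point at an 8.4 kcal/mol barrier in electronic energy above the separated molecules at B3LYP-D3(BJ)/6-31G(d)//B3LYP-D3(BJ)/def2-SVP in the gas phase. For the whole step it has a reaction energy in electronic energy between the separate, relaxed molecules of the two sides at B3LYP-D3(BJ)/6-31G(d)//B3LYP-D3(BJ)/def2-SVP in the gas phase that comes to -21.8 kcal/mol. In electronic energy in the gas phase, the change from B3LYP-D3(BJ)/def2-SVP to B3LYP-D3(BJ)/6-31G(d)//B3LYP-D3(BJ)/def2-SVP raises the barrier, counted from the separated molecules, by 2.5 kcal/mol.

The last single point goes back to the basis set of the optimisation and takes another functional. Here the saddle point stands at a 3.7 kcal/mol barrier in electronic energy above the separated molecules at PBE0-D3(BJ)/def2-SVP//B3LYP-D3(BJ)/def2-SVP in the gas phase. For the whole step there is a reaction energy in electronic energy between the separate, relaxed molecules of the two sides at PBE0-D3(BJ)/def2-SVP//B3LYP-D3(BJ)/def2-SVP in the gas phase that comes to -24.9 kcal/mol. In electronic energy in the gas phase, the change from B3LYP-D3(BJ)/def2-SVP to PBE0-D3(BJ)/def2-SVP//B3LYP-D3(BJ)/def2-SVP lowers the barrier, counted from the separated molecules, by 2.2 kcal/mol.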